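Look at the two molecules with me, and start with what is attached where. The first is `Clc1ccccc1[C:5]#[N+:3][O-:2]`: C5 carries an aryl ring that has a chlorine next to the point of attachment, C5 is triply bonded to N3, N3 holds a formal positive charge, and O2 at the end holds the negative one. The second is `C[C:6](F)=[CH2:4]`: C4 is a plain methylene end, while C6 carries both a methyl group and a fluorine. The product is `C[C@:6]1(F)[O:2][N:3]=[C:5](c2ccccc2Cl)[CH2:4]1`.

What has to happen? Compare the drawings. C5-C4 forms and O2-C6 forms, so a ring closes. In the product C5-N3 drops to a double bond and C4-C6 drops to a single bond. At the transition state the reacting atoms O2, N3, C5, C4 and C6 form a ring of five atoms. Notice also which end meets which: the oxygen goes to the carbon that bears fluorine and methyl, and the methylene carbon goes to C5.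

That leaves questions you cannot answer from a drawing. How high is the climb? Where on the path does the top lie? Do the two new bonds close in one go, or one after the other?

Two conventions, so that you know what you are reading: the bond orders are of Wiberg's kind, in the IAO basis, and energies are given in electronic energy at B3LYP-D3(BJ)/def2-SVP in the gas phase, unless something else is named, and a barrier is counted from the complex of the two partners.

Now walk the path from the reactant end. Where is the top? In the calculation the transition state comes at 29% of the stretch of the path in which the bonds change. How high is it? The path's own summit is an 18.2 kcal/mol barrier in electronic energy above the complex of the two partners at B3LYP-D3(BJ)/def2-SVP in the gas phase. A single-point energy on the same geometry gives a 21.1 kcal/mol barrier in electronic energy above the complex of the two partners at ωB97M-V/def2-TZVP//B3LYP-D3(BJ)/def2-SVP in the gas phase.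

Go on past the top and keep your eye on two distances, the one between the two carbons and the one between oxygen and the fluorinated carbon. Near the middle you find this state of the ring: 51% into the stretch of the path in which the bonds change, the electronic energy at B3LYP-D3(BJ)/def2-SVP in the gas phase stands at 10.4 kcal/mol above the complex of the two partners; C5-C4 is 1.93 Å long (bond order 0.67), O2-C6 is 2.14 Å long (0.41).

Does the computed path name a sequence for the two closures? It does: along the path C5-C4 changes before O2-C6.

What remains is the product end. Look once more at the same two contacts, and at the energy beside them, where the ring of the product stands closed: 99% into the stretch of the path in which the bonds change, the electronic energy at B3LYP-D3(BJ)/def2-SVP in the gas phase stands at 31.8 kcal/mol below the complex of the two partners; C5-C4 is 1.55 Å long (bond order 0.98), O2-C6 is 1.54 Å long (0.86).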